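A: How high is the barrier for this molecule?

B: Begin with the drawing, then the number. `[cH:9]1cc(c[c:7]([F:3])[c:2]1-[c:5]1[c:6](c(s[n:8]1)C(F)(F)F)[CH2:1]Oc1c(cc(C[C@H](C)C(=O)O)cc1F)F)C`

A: Which bond is the moving part?

B: C5-C2, the bond from a five-membered ring holding sulfur and nitrogen to a benzene ring carrying fluorine and a methyl group. What happens here is the passage of two linked aromatic rings through a common plane.

A: What sits beside that bond?

B: Around C5-C2, N8 is bare, C6 bears a methylene carbon, C9 bears a hydrogen and C7 bears a fluorine. That methylene leads through an oxygen to a further fluorinated benzene ring with a chiral acid chain, and the five-membered ring also holds a trifluoromethyl group next to its sulfur.

A: What supplied the numbers?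

B: OrbMol v2 (a neural network potential) supplied structures and energies.

A: What did the forecast say from the drawing alone?

B: The forecaster saw a bulky and a slim neighbour on each side of the bond. It judged this flat passage the easier of the pair, because the methylene met only H9 and never had to meet the fluorine on C7. It still counted costs, with the methylene pushing against H9, though the wide exterior angles of the five-membered ring eased that push, and with the nitrogen lone pair repelling the electron-rich fluorine held beside it in the plane. It reckoned that regained conjugation between the rings paid back part of this strain, and that the methylene could turn its oxygen out of the plane, leaving the long side chain little to add. It therefore looked for a modest barrier and a clearly twisted minimum, with the crowding on the methylene side outweighing the conjugation.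

A: Then what did the calculation find at the top of the passage?

B: The potential aims to copy ωB97M-V in def2-TZVPD. At the saddle point C6 faces C9 and N8 faces C7. The dihedral angle C6-C5-C2-C7 measures 177° at the saddle point.

A: And the rings along the path?

B: The angle between the two ring planes goes from about 60° in the form it leaves to 4° in the transition structure and to about 55° in the form it reaches. C5-C2 is 1.48 Å in the form it leaves, 1.49 Å at the saddle point and 1.48 Å in the form it reaches. The angle N8-C5-C2 is 120° in the form it leaves, 118° in the transition structure and 120° in the form it reaches.

A: Which contacts tighten at the top?

B: At the saddle point, where C6 meets C9, H1···H9 is down to 1.97 Å. Where N8 passes C7, N8···F3 closes to 2.58 Å in the transition structure.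

A: Now the energy, the question we began with.

B: The measure is gas-phase electronic energy, from the first minimum. The profile gives a 5.4 kcal/mol barrier for the passage. The barrier comes from a single starting conformer. The second minimum sits 1.2 kcal/mol above the first. The same profile lists 4.2 kcal/mol for the reverse step.

A: How did the forecast fare on barrier and twist?

B: On the barrier the forecaster named 3.5 kcal/mol, which is 1.9 kcal/mol too low. On the twist at the start the forecaster gave 50°, which is about 10° too narrow.

A: Does this profile cover every route for the rings?

B: Only this passage was computed, not the one that brings C6 past C7.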